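`N#CC[N:5]=[N+:2]=[N-:8].COC(C[C:7]#[CH:1])OC`

I have to make N5-C7 and N8-C1 in `N#CC[N:5]=[N+:2]=[N-:8].COC(C[C:7]#[CH:1])OC>>COC(C[c:7]1[n:5](CC#N)[n:2][n:8][cH:1]1)OC`, and the drawing breaks no bond outright. I read the atoms. N5 carries the methylene with the cyano group. N5, N2 and N8 form the azide chain. C7 and C1 are the two alkyne carbons. C7 carries the chain with the two methoxy groups, and C1 carries a hydrogen. So N5 ends up on the substituted carbon, and N8 on the carbon with the hydrogen. The product holds a five-membered ring of three nitrogens and two carbons.

As drawn, from left to right, this step is a 1,3-dipolar cycloaddition of an azide to an alkyne.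

I take the structures from one optimisation. The saddle point and the minima on both sides were optimised at B3LYP-D3(BJ)/def2-SVP. Every other level is a single point on those structures. Two questions are open. What does each other level do to the barrier? How high is the barrier at each level? I fix my frame now: the setting, unless another is named: electronic energy, B3LYP-D3(BJ)/def2-SVP, the gas phase, with a barrier measured from the separated molecules.

I start with the same functional and another basis set. With B3LYP-D3(BJ)/def2-SVP as the reference, B3LYP-D3(BJ)/6-31G(d)//B3LYP-D3(BJ)/def2-SVP gives a barrier, counted from the separated molecules, that is 1.7 kcal/mol lower, in electronic energy in the gas phase. Next I keep that basis set and change the functional. With B3LYP-D3(BJ)/def2-SVP as the reference, M06-2X/6-31G(d)//B3LYP-D3(BJ)/def2-SVP gives a barrier, counted from the separated molecules, that is 3.8 kcal/mol higher, in electronic energy in the gas phase. Now I keep this new functional and change the basis set. With B3LYP-D3(BJ)/def2-SVP as the reference, M06-2X/6-311+G(d,p)//B3LYP-D3(BJ)/def2-SVP gives a barrier, counted from the separated molecules, that is 6.0 kcal/mol higher, in electronic energy in the gas phase. One functional remains, with its own basis set. With B3LYP-D3(BJ)/def2-SVP as the reference, ωB97M-V/def2-TZVP//B3LYP-D3(BJ)/def2-SVP gives a barrier, counted from the separated molecules, that is 6.0 kcal/mol higher, in electronic energy in the gas phase.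

Now the barriers themselves, in the same order. I begin from the reference, where the calculation gives an 11.8 kcal/mol barrier in electronic energy above the separated molecules at B3LYP-D3(BJ)/def2-SVP in the gas phase. Then I write down a 10.1 kcal/mol barrier in electronic energy above the separated molecules at B3LYP-D3(BJ)/6-31G(d)//B3LYP-D3(BJ)/def2-SVP in the gas phase. Next comes a 15.6 kcal/mol barrier in electronic energy above the separated molecules at M06-2X/6-31G(d)//B3LYP-D3(BJ)/def2-SVP in the gas phase. After that I note a 17.8 kcal/mol barrier in electronic energy above the separated molecules at M06-2X/6-311+G(d,p)//B3LYP-D3(BJ)/def2-SVP in the gas phase. My last entry is a 17.8 kcal/mol barrier in electronic energy above the separated molecules at ωB97M-V/def2-TZVP//B3LYP-D3(BJ)/def2-SVP in the gas phase.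

One question is left. What energy separates the two sides of the step? I keep the same order. The reference level yields a -77.7 kcal/mol reaction energy in electronic energy between the separate, relaxed molecules of the two sides at B3LYP-D3(BJ)/def2-SVP in the gas phase. I write down a -78.4 kcal/mol reaction energy in electronic energy between the separate, relaxed molecules of the two sides at B3LYP-D3(BJ)/6-31G(d)//B3LYP-D3(BJ)/def2-SVP in the gas phase. Next comes a -80.8 kcal/mol reaction energy in electronic energy between the separate, relaxed molecules of the two sides at M06-2X/6-31G(d)//B3LYP-D3(BJ)/def2-SVP in the gas phase. After that I note a -75.1 kcal/mol reaction energy in electronic energy between the separate, relaxed molecules of the two sides at M06-2X/6-311+G(d,p)//B3LYP-D3(BJ)/def2-SVP in the gas phase. I close with a -75.9 kcal/mol reaction energy in electronic energy between the separate, relaxed molecules of the two sides at ωB97M-V/def2-TZVP//B3LYP-D3(BJ)/def2-SVP in the gas phase.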